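`c1cc(C/[C:2](=[O+:1]/[O-:6])[CH2:9]c2ccoc2)co1`

You have two bonds to watch here, H9-O6 to be made and H9-C9 to be broken, and you can read both off the reaction as drawn: `c1cc(C/[C:2](=[O+:1]/[O-:6])[CH2:9]c2ccoc2)co1>>c1cc(C/[C:2]([O:1][OH:6])=[CH:9]/c2ccoc2)co1`. The step drawn here, read from left to right, is a 1,4-shift of a hydrogen from the syn alkyl group of a carbonyl oxide to its end oxygen. What is the reactant? It is `[O-:6][O+:1]=[C:2](Cc1ccoc1)[CH2:9]c1ccoc1`, a carbonyl oxide in which C2 is double-bonded to O1, and O1 is singly bonded to the end oxygen O6. O1 carries the formal plus charge, O6 the formal minus charge. What else sits on C2? You find two methylene groups there, and each of them carries a furan ring, bonded through its beta carbon. Which of the two supplies the hydrogen? It is C9, the methylene carbon syn to O6, and it carries H9, a second hydrogen and its furan ring. With H9 gone from C9, what happens around C2? C9-C2 rises to a double bond, and C2-O1 drops to a single bond. The product `[OH:6][O:1]/[C:2](=[CH:9]\c1ccoc1)Cc1ccoc1` is a vinyl hydroperoxide, with the formal charges on O1 and O6 gone. C2 now bears the hydroperoxide group through O1, O6 bears the former H9, and C9 bears one hydrogen beside its furan ring. Gas phase, electronic energies, barriers from the reactant at its lowest located minimum; the geometries come from B3LYP-D3(BJ)/def2-SVP. From B3LYP-D3(BJ)/def2-SVP to ωB97M-V/def2-TZVP this step's barrier goes from 19.6 kcal/mol to 19.8 kcal/mol: by +0.2 kcal/mol. Among the 52 steps of its class computed alike the median move is +0.1 kcal/mol; between -0.9 kcal/mol and +0.8 kcal/mol lie eight of ten: this step lies inside that span. A small median move, +0.1 kcal/mol: the allowance is what to mind; for a next step of this class computed alike, add the class's median to its barrier at B3LYP-D3(BJ)/def2-SVP and allow 1.0 kcal/mol either way for the barrier at ωB97M-V/def2-TZVP: it held in eight of ten or more of these steps. 0.2 kcal/mol is this step's miss with nothing added, 0.1 kcal/mol its miss with the median added (19.6 kcal/mol gives 19.7 kcal/mol, against 19.8 kcal/mol at ωB97M-V/def2-TZVP); the second is within the allowance. This step is itself among the 52 steps counted.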